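`CC(C)C[C@@:9]1(C)[CH:6]=[CH:2][O:5]1`

A: C9 carries a methyl group and an isobutyl group and has no hydrogen, C6 and C2 carry one hydrogen each, and O5 has only its two ring bonds. The step as drawn is `CC(C)C[C@@:9]1(C)[CH:6]=[CH:2][O:5]1>>CC(C)C/[C:9](C)=[CH:6]/[CH:2]=[O:5]`.

B: What size is the ring in the reactant?

A: The reactant holds a ring of four atoms.

The step drawn here, read from left to right, is a four-electron ring opening of a 2H-oxete.

B: What has to change in the bonds?

A: O5-C9 breaks, C6-C9 rises to a double bond, O5-C2 rises to a double bond, and C2-C6 drops to a single bond. An open chain remains, with a carbonyl group at one end.

B: Then the open questions. How high is the barrier of this step, which kind of energy does the number belong to, and from where is it counted?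

A: We need a convention for that: energies are given in electronic energy at ωB97M-V/def2-TZVP//B3LYP-D3(BJ)/def2-SVP in the gas phase, unless something else is named, and a barrier is counted from the reactant at its lowest located minimum. On that footing the calculation finds a 26.2 kcal/mol barrier in electronic energy above the reactant at its lowest located minimum at ωB97M-V/def2-TZVP//B3LYP-D3(BJ)/def2-SVP in the gas phase.

B: That is the bare electronic energy. Take the other kinds in turn. What comes next?

A: Next stands a 24.5 kcal/mol barrier in electronic energy with zero-point energy above the reactant at its lowest located minimum at ωB97M-V/def2-TZVP//B3LYP-D3(BJ)/def2-SVP in the gas phase. Going from electronic energy to electronic energy with zero-point energy at B3LYP-D3(BJ)/def2-SVP in the gas phase lowers the barrier, counted from the reactant at its lowest located minimum, by 1.8 kcal/mol.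

B: And enthalpy?

A: The step shows a 24.5 kcal/mol barrier in enthalpy above the reactant at its lowest located minimum at ωB97M-V/def2-TZVP//B3LYP-D3(BJ)/def2-SVP in the gas phase.

B: And the free energy of activation, what is that quantity, for a saddle point?

A: The free energy of activation is the difference in Gibbs free energy between the transition state and the reactant, the quantity that enters the rate constant of the step. Here the calculation has a 24.0 kcal/mol barrier in free energy (harmonic, 1 atm) above the reactant at its lowest located minimum at ωB97M-V/def2-TZVP//B3LYP-D3(BJ)/def2-SVP in the gas phase. Going from electronic energy to free energy (harmonic, 1 atm) at B3LYP-D3(BJ)/def2-SVP in the gas phase lowers the barrier, counted from the reactant at its lowest located minimum, by 2.2 kcal/mol.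

B: What about the treatment of the low modes?

A: The alternative treatment yields a 24.3 kcal/mol barrier in free energy (low modes after Grimme, 1 atm) above the reactant at its lowest located minimum at ωB97M-V/def2-TZVP//B3LYP-D3(BJ)/def2-SVP in the gas phase.

B: And the standard state?

A: The step has a 24.0 kcal/mol barrier in free energy (harmonic, 1 M) above the reactant at its lowest located minimum at ωB97M-V/def2-TZVP//B3LYP-D3(BJ)/def2-SVP in the gas phase. Beside it stands a 24.3 kcal/mol barrier in free energy (low modes after Grimme, 1 M) above the reactant at its lowest located minimum at ωB97M-V/def2-TZVP//B3LYP-D3(BJ)/def2-SVP in the gas phase.

B: Now the zero of the count. Until now it was the reactant at its lowest located minimum. Does the path offer a second starting point?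

A: It does, and from there the step has a 25.4 kcal/mol barrier in electronic energy above the minimum at the reactant end of the path at ωB97M-V/def2-TZVP//B3LYP-D3(BJ)/def2-SVP in the gas phase.

B: Where does the step lead?

A: The step has a reaction energy of -22.4 kcal/mol in electronic energy between the minima at the two ends of the path at ωB97M-V/def2-TZVP//B3LYP-D3(BJ)/def2-SVP in the gas phase. It also has a reaction energy of -27.3 kcal/mol in electronic energy between the minima at the two ends of the path at B3LYP-D3(BJ)/def2-SVP in the gas phase.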